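`c1coc(/[CH:3]=[CH:9]/[CH:8]=[CH:4]\[CH:1]=[CH2:5])c1`

Bonds to make and break, by label: C5-C3, C9-C3, C8-C9, C4-C8, C1-C4 and C5-C1, all on this drawing: `c1coc(/[CH:3]=[CH:9]/[CH:8]=[CH:4]\[CH:1]=[CH2:5])c1>>c1coc([C@H:3]2[CH2:5][CH:1]=[CH:4][CH:8]=[CH:9]2)c1`. As drawn, from left to right, this step is a 6 pi electrocyclic ring closure.

Note for later: the left side is one open molecule, `[CH2:5]=[CH:1]/[CH:4]=[CH:8]\[CH:9]=[CH:3]\c1ccco1`, a furan ring carrying a chain of six carbons through the ring carbon next to oxygen. Walking the chain from the furan gives C3, C9, C8, C4, C1, C5. Three double bonds sit in it: C9-C3, C4-C8 and C5-C1. C8-C9 and C1-C4 are the single bonds between them. The drawing fixes two of the double bonds: across C4-C8 the chain carbons C9 and C1 stand cis, and across C9-C3 the furan ring and C8 stand trans. C3 carries the furan ring and one hydrogen. C5 is a methylene end with two hydrogens. C9, C8, C4 and C1 carry one hydrogen each.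

Now the changes. The two chain ends join: C5-C3 forms, the one new sigma bond, and nothing breaks outright. C9-C3 drops to a single bond, C4-C8 drops to a single bond, and C5-C1 drops to a single bond. C8-C9 rises to a double bond, and C1-C4 rises to a double bond.

The right side, `[CH:4]1=[CH:1][CH2:5][C@H:3](c2ccco2)[CH:9]=[CH:8]1`, has a new six-membered carbon ring, closed by C5-C3, with its two double bonds at C8-C9 and C1-C4. C3 is now a saturated ring carbon bearing the furan ring and one hydrogen, drawn with a defined configuration, and C5 is a ring methylene. The furan ring takes no part in these changes.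

Geometries from B3LYP-D3(BJ)/def2-SVP; on them electronic energies in the gas phase, barriers from the reactant at its lowest located minimum. This step's barrier reads 29.8 kcal/mol at B3LYP-D3(BJ)/def2-SVP and 30.5 kcal/mol at B3LYP-D3(BJ)/def2-TZVP, a move by +0.7 kcal/mol. That move has a median of +0.6 kcal/mol in its class (171 steps computed alike) and runs from +0.1 kcal/mol to +1.0 kcal/mol in eight of ten: this step lies inside that span. In eight of ten or more of these steps the class's median, added to the barrier at B3LYP-D3(BJ)/def2-SVP, gave the barrier at B3LYP-D3(BJ)/def2-TZVP to within 0.5 kcal/mol: on a next step of the class computed alike allow for that much. This step's own sum, 30.4 kcal/mol, misses its barrier at B3LYP-D3(BJ)/def2-TZVP by 0.1 kcal/mol: within the allowance.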